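`C[B:1](C)[C@H:7]1[CH:5]=[CH:8][CH:3]=[C:6]1c1ccoc1`

One group differs between the two structures, and it sits on C6: a 3-furyl ring in one member, a cyclopropyl ring in the other. What has to be known is what that group touches. The 3-furyl member is drawn as `C[B:1](C)[C@H:7]1[CH:5]=[CH:8][CH:3]=[C:6]1c1ccoc1>>C[B:1](C)[C@@H:5]1[CH:7]=[C:6](c2ccoc2)[CH:3]=[CH:8]1`, and the cyclopropyl member as `C[B:1](C)[C@H:7]1[CH:5]=[CH:8][CH:3]=[C:6]1C1CC1>>C[B:1](C)[C@@H:5]1[CH:7]=[C:6](C2CC2)[CH:3]=[CH:8]1`.

The labels read the same way in both. The ring holds C7, C5, C8, C3 and C6. Boron, B1, with its two methyl groups, stands on C7 in the reactant and on C5 in the product. B1-C5 forms and B1-C7 breaks, in the same step. The ring's double bonds shift as well: C7-C6 and C8-C3 rise to double bonds, while C5-C8 and C3-C6 drop to single bonds. The varied group therefore stands on an atom that neither gains nor loses a bond, and that atom is the direct neighbour of C7, the carbon that gives up boron. C7 stands between C6 and C5, the carbon that receives it.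

Three things are open. Does the group on C6 touch the height of the barrier? What happens at each saddle point? Does the end of the step move?

The height comes first, and with it the meaning of an energy in this text: energies are given in electronic energy at ωB97M-V/def2-TZVP//B3LYP-D3(BJ)/def2-SVP in the gas phase, unless something else is named, and a barrier is counted from the reactant at its lowest located minimum. For this pair, going from the cyclopropyl member to the 3-furyl member raises the barrier in electronic energy above the reactant at its lowest located minimum at ωB97M-V/def2-TZVP//B3LYP-D3(BJ)/def2-SVP in the gas phase by 1.1 kcal/mol, from 3.0 kcal/mol to 4.1 kcal/mol.

A barrier gives the height of a saddle point and leaves its make-up open. The terms for that make-up need fixing at this point: by bond order is meant the Wiberg bond order in the IAO basis, by charge the IAO charge, at B3LYP-D3(BJ)/def2-SVP. The bond next to the change is B1-C7, B1-C5 is the next to ask about, and then come the charges on the atoms around them. How far has each bond come in the two members, and how evenly? In the calculation, the two members are about the same in the mean share of their change in bond order that the two forming and breaking bonds have made, the charge on B1, the charge on C7, the charge on C5 and the synchronicity, all at the transition state.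

Where does each saddle point stand on the path between reactant and product? The transition state is central in both members.

Then the other end of the step: what separates product from reactant in each member? The reaction energy in electronic energy between the separate, relaxed molecules of the two sides at ωB97M-V/def2-TZVP//B3LYP-D3(BJ)/def2-SVP in the gas phase for the cyclopropyl member, 0.7 kcal/mol, and that for the 3-furyl member, 1.3 kcal/mol, are about the same.

The two barriers can also be read at the level of the optimised geometries, where the barrier in electronic energy above the reactant at its lowest located minimum at B3LYP-D3(BJ)/def2-SVP in the gas phase for the 3-furyl member, 4.7 kcal/mol, is higher than that for the cyclopropyl member, 3.6 kcal/mol.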